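Start with the groups on the reacting atoms, and read them off the reaction as drawn: `CO[C:8]1=[N:9][C@H:3](c2cccc(C(F)(F)F)c2)[CH2:2]1>>CO[C:8](/[N:9]=[CH:3]/c1cccc(C(F)(F)F)c1)=[CH2:2]`. The step drawn here, read from left to right, is a four-electron ring opening of a 1-azetine. What sits on C8? A methoxy group, joined through its oxygen, and C8 also carries the double bond to N9. What sits on C3? One hydrogen and a phenyl ring, and that ring bears a trifluoromethyl group at its meta position. C2 is a methylene carbon that bridges C3 and C8. And N9? It bears no substituent: its two neighbours are C8 and C3. The ring as drawn has four atoms, C2, C3, N9 and C8, with one double bond in it, and C3 is a stereocentre.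

Which bonds change? Look at the single bond across the ring from the double bond: C2-C3 breaks, and the ring is open. C2-C8 rises to a double bond. N9-C3 rises to a double bond. C8-N9 drops to a single bond. No atom enters or leaves, so reactant and product are isomers.

What is new in the product? It is an open chain with two double bonds, linked through C8-N9. C2 is now a terminal methylene on C8, which still bears the methoxy group. C3 now holds its hydrogen and the aryl ring on the double bond to N9, drawn with the aryl ring and C8 on opposite sides of that bond, and it is no longer a stereocentre.

Gas phase, electronic energies, barriers from the reactant at its lowest located minimum; the geometries come from B3LYP-D3(BJ)/def2-SVP. 0.0 kcal/mol: by so much this step's barrier moves from B3LYP/def2-SVP, 29.1 kcal/mol, to B3LYP-D3(BJ)/def2-SVP, 29.1 kcal/mol. Among the 328 steps of its class computed alike the median move is -0.3 kcal/mol; between -1.3 kcal/mol and +0.3 kcal/mol lie eight of ten: this step lies inside that span. A small median move, -0.3 kcal/mol: on a next step of this class computed alike allow for 1.0 kcal/mol around the barrier at B3LYP/def2-SVP with the median added: so near the sum came to the barrier at B3LYP-D3(BJ)/def2-SVP in eight of ten or more of these steps. For this step too the sum came within the allowance: 28.8 kcal/mol, 0.3 kcal/mol from its barrier at B3LYP-D3(BJ)/def2-SVP.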